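I start from what is drawn: `C[N+:3](=[CH2:1])[N-:2]C(=O)C(F)(F)F.C/[CH:7]=[CH:6]\OC(F)(F)F>>C[N:3]1[CH2:1][C@H:7](C)[C@H:6](OC(F)(F)F)[N:2]1C(=O)C(F)(F)F`.

Two bonds have to be made, C1-C7 and N2-C6. Nothing has to be cut outright. C1-N3 drops to a single bond. C7-C6 drops to a single bond too. As drawn, from left to right, this step is a 1,3-dipolar cycloaddition of an azomethine imine to an alkene.

I read the partners one at a time. In `[CH2:1]=[N+:3](C)[N-:2]C(=O)C(F)(F)F`, N3 carries the positive charge and a methyl group, C1 is the methylene end, and N2 carries the negative charge and the trifluoroacetyl group. In `C/[CH:7]=[CH:6]\OC(F)(F)F`, C7 bears a methyl group and C6 bears the trifluoromethoxy group. C1 is joined to C7 and N2 to C6, so a ring closes. The product is `C[C@H:7]1[CH2:1][N:3](C)[N:2](C(=O)C(F)(F)F)[C@H:6]1OC(F)(F)F`, with a five-membered ring. Its atoms run N3, C1, C7, C6, N2.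

Now the energy. The saddle point and the minima on both sides were optimised at B3LYP-D3(BJ)/def2-SVP. Each other level is a single point on those structures. How high is the barrier at the level of the optimisation? What do the other two levels give for this saddle point? How far does each of them lie from the first value?

For what comes next, the level is B3LYP-D3(BJ)/def2-SVP in the gas phase, the energies are given in electronic energy and a barrier is counted from the separated molecules, unless something else is named. I begin there: the calculation gives a 7.0 kcal/mol barrier at B3LYP-D3(BJ)/def2-SVP in the gas phase, in electronic energy, above the separated molecules. Next on my list stands a 6.3 kcal/mol barrier at PBE0-D3(BJ)/def2-SVP//B3LYP-D3(BJ)/def2-SVP in the gas phase, in electronic energy, above the separated molecules. The remaining single point yields a 15.6 kcal/mol barrier at B3LYP/6-31G(d)//B3LYP-D3(BJ)/def2-SVP in the gas phase, in electronic energy, above the separated molecules.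

I turn to the closed ring and take the reaction energies in the same order. The optimisation's own level comes out with a -46.0 kcal/mol reaction energy at B3LYP-D3(BJ)/def2-SVP in the gas phase, in electronic energy, between the separate, relaxed molecules of the two sides. Then I write down a -54.3 kcal/mol reaction energy at PBE0-D3(BJ)/def2-SVP//B3LYP-D3(BJ)/def2-SVP in the gas phase, in electronic energy, between the separate, relaxed molecules of the two sides. The remaining single point yields a -36.0 kcal/mol reaction energy at B3LYP/6-31G(d)//B3LYP-D3(BJ)/def2-SVP in the gas phase, in electronic energy, between the separate, relaxed molecules of the two sides.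

Now I return to the barrier and take each single point in turn. In electronic energy in the gas phase, the change from B3LYP-D3(BJ)/def2-SVP to PBE0-D3(BJ)/def2-SVP//B3LYP-D3(BJ)/def2-SVP moves the barrier, counted from the separated molecules, by 0.7 kcal/mol: the two values count as about the same. For the remaining one, in electronic energy in the gas phase, the change from B3LYP-D3(BJ)/def2-SVP to B3LYP/6-31G(d)//B3LYP-D3(BJ)/def2-SVP raises the barrier, counted from the separated molecules, by 8.6 kcal/mol. Outside that comparison, ωB97M-V/def2-TZVP, which benchmarks usually find more accurate, gives this step a barrier of 14.1 kcal/mol on the same geometries. ωB97M-V/def2-TZVP also gives this step a reaction energy of -47.0 kcal/mol, though it may overshoot there.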